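`CO/[CH:2]=[CH:8]/COC/[CH:5]=[CH:6]/[CH:3]=[CH2:4]`

Groups at the reacting atoms: a methoxy group sits on C2, C4 is a methylene end, and a three-atom chain of methylene, oxygen, methylene runs from C8 to C5 in `CO/[CH:2]=[CH:8]/COC/[CH:5]=[CH:6]/[CH:3]=[CH2:4]>>CO[C@H:2]1[CH2:4][CH:3]=[CH:6][C@@H:5]2COC[C@@H:8]21`. The step drawn here, read from left to right, is an intramolecular Diels-Alder reaction. Left side: one open chain holding two ether oxygens. C5, C6, C3 and C4 make up the diene, with C4 at the free end and C5 carrying the chain. C2 and C8 make up the dienophile, a double bond with the methoxy group on one carbon and the chain on the other. Right side: one bicyclic molecule. A six-membered carbocycle and a five-membered ring with one oxygen share one bond. That shared bond is C5-C8, and the six-membered ring runs C2, C4, C3, C6, C5, C8. Now the bonds. C4-C2 forms, joining the methylene end to the methoxy carbon. C5-C8 forms, joining the two carbons that hold the chain. C2-C8 drops to a single bond. C4-C3 drops to a single bond, and C6-C5 drops to a single bond. C3-C6 rises to a double bond, the one double bond on the right. In the product C4 is a ring methylene, C2 holds the methoxy group and one hydrogen, and C5 and C8 each hold one hydrogen. C2, C5 and C8 are drawn as stereocentres. Only the level of the energy changes: the geometries are those of B3LYP-D3(BJ)/def2-SVP; by reaction energy is meant the difference between the reactant and the product, each at its lowest located minimum; electronic energies in the gas phase are used throughout. At B3LYP-D3(BJ)/def2-SVP this step's reaction energy is -33.4 kcal/mol; at ωB97M-V/def2-TZVP it is -38.3 kcal/mol: the reaction energy shifts by -4.9 kcal/mol. Among the 360 steps counted for this class, shifts run from -4.9 kcal/mol to -2.0 kcal/mol in eight cases of ten, with a median of -3.7 kcal/mol; among those counted, this step lies at the lower end of that span. As to a further step of the class, its reaction energy at B3LYP-D3(BJ)/def2-SVP less 3.7 kcal/mol stands for the one at ωB97M-V/def2-TZVP, usually to within 1.7 kcal/mol, as far as that span reaches from the median; the margin tells how well the one level can stand in for the other in this class, not how accurate either is. On this step: -33.4 kcal/mol less 3.7 kcal/mol gives -37.1 kcal/mol, against -38.3 kcal/mol at ωB97M-V/def2-TZVP, a gap of 1.2 kcal/mol, inside the margin.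

How often such an estimate holds was counted on some computed cases of the class; for further cases it may hold less often.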